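The groups on and next to the reacting atoms can be read off the reaction as drawn: `C=[C:4]=[C:5](C)/[N:7]=[C:8](\C)N>>C=[C:4]1[C:5](C)=[N:7][C:8]1(C)N`. What changes in this step is this: a carbon-carbon bond forms, a carbon-nitrogen single bond becomes a double bond, a carbon-carbon double bond becomes a single bond and a carbon-nitrogen double bond becomes a single bond; the class of this step holds steps that start from one molecule, taken from a public data set and computed anew, that share one pattern of such changes with it. Of a structure only the changing bonds, and which of them have an atom in common, decide on membership; 10 non-hydrogen atoms is the largest member's size.

What is the reactant? It is one open-chain molecule with no ring. A methylene end is double-bonded to C4, C4 is double-bonded to C5, C5 is singly bonded to N7, and N7 is double-bonded to C8.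

Which groups sit at the reacting atoms? C4 carries the methylene group and no other substituent. C5 carries a methyl group beside its bond to N7. C8 carries a methyl group and an amino group. N7 stands between C5 and C8 and bears no group of its own.

Which bonds change? C8-C4 forms, joining the carbon with the amino group to the inner carbon of the two adjacent double bonds. C5-C4 drops to a single bond, C5-N7 rises to a double bond, and C8-N7 drops to a single bond. At the saddle point the reacting atoms form a ring of four atoms.

What is new in the product? It has a four-membered ring made up of C4, C5, N7 and C8. C4 now bears the methylene group outside that ring, and C8 now bears four non-hydrogen neighbours: methyl, amino, N7 and C4.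

Both barriers are electronic energies in the gas phase, counted from the minimum at the reactant end of the path, on geometries from B3LYP-D3(BJ)/def2-SVP.

The barrier of this step: 30.4 kcal/mol at B3LYP-D3(BJ)/def2-SVP; 30.5 kcal/mol at ωB97M-V/def2-TZVP; the move, +0.1 kcal/mol. For that change the class's median is -0.8 kcal/mol over 289 steps computed alike; eight of ten lie between -3.4 kcal/mol and +0.7 kcal/mol; this step lies inside that span. A median move of -0.8 kcal/mol is less than the scatter around it: the allowance counts for more than the median; take the barrier at B3LYP-D3(BJ)/def2-SVP of a next step computed alike and add the median of its class; the barrier at ωB97M-V/def2-TZVP should lie within 2.6 kcal/mol of that: of the steps counted, eight of ten or more bear that out. With nothing added this step's barriers at B3LYP-D3(BJ)/def2-SVP and at ωB97M-V/def2-TZVP lie 0.1 kcal/mol apart; once the median is added the distance is 0.9 kcal/mol (the sum: 29.6 kcal/mol): within the allowance; for this one step adding the median widens the miss. This step is one of the 289 steps counted.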